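`c1cc2c(cc1)nc[c:7]([NH:5][C:1]([CH2:6]S(=[O:4])(c1c(N)cccc1)=O)=[O:3])c2`

How high is the barrier to turning this amide about C1-N5? The drawing comes first.

`c1cc2c(cc1)nc[c:7]([NH:5][C:1]([CH2:6]S(=[O:4])(c1c(N)cccc1)=O)=[O:3])c2`

A benzene ring bearing an amino group carries the sulfonyl group, which joins through methylene C6 to carbonyl C1, and N5 holds H5 and, through C7, a quinoline ring. What happens here is a rotation around the carbon-nitrogen bond in an N-aryl amide. In the starting form H5 stands on the side of O3, and in the final form C7 does. The neural network potential OrbMol v2 provided the structures and energies.

The forecaster, seeing only the drawing and the motion, judged the start to be the strained form, with the quinoline ring on the same side as methylene C6 and the usual dipole arrangement lost. The end looked like the ordinary secondary anilide, with C7 beside O3 and a ring hydrogen able to touch O3 weakly. It also turned N5-H5 toward the sulfonyl side, where H5 could reach O4, a contact the start could not offer, and together these reasons placed the end clearly lower. The forecaster traced the barrier to breaking the donation of the nitrogen lone pair into the carbonyl. The electron-poor quinoline competed for that lone pair and weakened the partial double bond, while the sulfonylmethyl group on C1 made the carbonyl more demanding and pushed back a little. The climb from the start was judged shorter than the climb from the end, as the start already sat uphill. At the saddle the lone pair was taken to stand perpendicular to the carbonyl system, leaving C1-N5 stretched toward a single bond.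

The zero is the starting minimum, in gas-phase electronic energy, where nothing else is named. The answer to the opening question is a saddle point 13.8 kcal/mol above the start in electronic energy, together with a barrier of 13.8 kcal/mol in free energy at 298 K, low modes after Grimme. The barrier is that of a single initial conformer. For the barrier in electronic energy the guess came to 12.5 kcal/mol, 1.3 kcal/mol too low. The end lies 5.7 kcal/mol below the start in electronic energy. The forecast of -5.0 kcal/mol for end minus start in electronic energy lay 0.7 kcal/mol too high.

The geometry follows. In the starting form the torsion O3-C1-N5-H5 is about 10°, at the top of the barrier 69°, in the final form about 170°. C1-N5 passes from 1.37 Å in the starting form to 1.43 Å at the top of the barrier and to 1.36 Å in the final form. For the axis at the saddle point the guess, 1.43 Å, equals what was computed. The angle sum at N5 reads about 345° at the top of the barrier, against 360° in the starting form and 357° in the final form. At the top of the barrier H5 and C7 straddle the carbonyl plane and lean toward O3. The group joined through N5-C7 turns as well. The potential imitates ωB97M-V with def2-TZVPD. The distance H5···O4 reads 3.2 Å at the top of the barrier, against 4.0 Å in the starting form and 2.2 Å in the final form. Just one of the two ways over the top was calculated.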